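`FC(F)(F)[C:10]([CH:7]=[C:9]=[O:2])=[O:5].[CH2:1]=[O:3]>>FC(F)(F)[C:10]1=[CH:7][C:9](=[O:2])[O:3][CH2:1][O:5]1`

`CC[C:10](=[O:5])[CH:7]=[C:9]=[O:2].[CH2:1]=[O:3]>>CC[C:10]1=[CH:7][C:9](=[O:2])[O:3][CH2:1][O:5]1`

Taken from left to right as drawn, each of the two reactions is a [4+2] cycloaddition of an alpha-oxoketene with a carbonyl compound to a 1,3-dioxin-4-one.

Both reactions have the same carbonyl partner on the left-hand side, `[CH2:1]=[O:3]`, whose carbon is C1 and whose oxygen is O3. Beside it stands `[O:2]=[C:9]=[CH:7][C:10](=[O:5])C(F)(F)F` in the trifluoromethyl member and `CC[C:10](=[O:5])[CH:7]=[C:9]=[O:2]` in the ethyl member: a ketene unit of C7, C9 and O2, with C7 bonded to the ketone carbon C10, which carries O5. The right-hand side is one molecule, `[O:2]=[C:9]1[CH:7]=[C:10](C(F)(F)F)[O:5][CH2:1][O:3]1` in the trifluoromethyl member and `CC[C:10]1=[CH:7][C:9](=[O:2])[O:3][CH2:1][O:5]1` in the ethyl member, each with a six-membered ring. In both members O5-C1 forms and C9-O3 forms, and these two new bonds close the ring through C10, C7, C9, O3, C1 and O5. No bonded pair of atoms is parted outright: C1-O3, O5-C10 and C7-C9 each drop to a single bond, and C10-C7 rises to a double bond. The one group that is changed stands on C10, trifluoromethyl in one member and ethyl in the other. On the left-hand side it sits on the ketone carbon, on the right-hand side on the ring carbon that carries O5 and the double bond to C7. C10 belongs to neither new bond; O5, its neighbour, belongs to one.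

Neither the kind of energy nor the medium changes: each number is an electronic reaction energy in the gas phase; which member has the lower, that is the more negative, reaction energy is said only for differences above 1.0 kcal/mol; at neither level is a structure relaxed again: reactants and products stand as optimised at B3LYP-D3(BJ)/def2-SVP; one definition serves both members: right-hand side less left-hand side, taken between the separate, relaxed molecules of the two sides.

The reaction energies at B3LYP-D3(BJ)/def2-SVP are -35.2 kcal/mol (the trifluoromethyl member) and -36.2 kcal/mol (the ethyl member); the two differ by 1.0 kcal/mol: too close to call.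

At B3LYP-D3(BJ)/def2-TZVP the trifluoromethyl member shows a reaction energy of -28.8 kcal/mol, the ethyl member one of -30.1 kcal/mol; the ethyl member's reaction energy is the lower of the two, by 1.3 kcal/mol.

Run the ethyl member's reaction forwards and the trifluoromethyl member's backwards, on paper: the energy of that exchange is the ethyl member's reaction energy less the trifluoromethyl member's.

The step from B3LYP-D3(BJ)/def2-SVP to B3LYP-D3(BJ)/def2-TZVP changes the reaction energy of the trifluoromethyl member by +6.4 kcal/mol and that of the ethyl member by +6.1 kcal/mol; the difference between the two changes by 0.3 kcal/mol, from -1.0 kcal/mol to -1.3 kcal/mol.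

For this class the count runs over 828 pairs, which draw on 470 reactions: a pair's difference changes by a median of 0.5 kcal/mol, against 7.5 kcal/mol for a reaction energy alone, both as sizes; in eight pairs out of ten the change is 1.0 kcal/mol or less; ranking is possible at B3LYP-D3(BJ)/def2-SVP for 555 pairs: at B3LYP-D3(BJ)/def2-TZVP the ranking comes out the same in 506, opposite in none, too close to call in 49; this pair is one of the pairs counted for the class.

For a pair of the class that was not counted, carry the difference at B3LYP-D3(BJ)/def2-SVP over unchanged; eight times out of ten the difference at B3LYP-D3(BJ)/def2-TZVP lies within 1.0 kcal/mol of that; of the 555 ranked pairs the ranking survives in 506; for a single reaction energy the median shift is 7.5 kcal/mol: at least twice a difference's 0.5 kcal/mol; the counts compare one setting with the other and give no verdict on either level.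

Carried over unchanged, this pair's difference would be off by 0.3 kcal/mol, within the 1.0 kcal/mol allowed; at B3LYP-D3(BJ)/def2-SVP no lower member can be named, while at B3LYP-D3(BJ)/def2-TZVP the ethyl member lies lower.

How often such an estimate holds was counted on some computed cases of the class; for further cases it may hold less often.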